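Question: how far along its path does the saddle point of this step lie, how does that go with the reaction energy, and where does the step stand among its like?

The reaction is drawn as `COC[CH:5]=[CH2:10].N#Cc1cccc([C:2](=[O:7])[O:4][OH:1])c1>>COC[C@@H:5]1[CH2:10][O:1]1.N#Cc1cccc([C:2]([OH:7])=[O:4])c1`. In the alkene `[CH2:10]=[CH:5]COC`, C5 bears one hydrogen and a methoxymethyl group, and C10 is a methylene end with two hydrogens. The ether oxygen of the methoxymethyl group stands one carbon away from C5, and a methyl group sits on that oxygen. The two alkene carbons carry no other substituent. The peracid `N#Cc1cccc([C:2](=[O:7])[O:4][OH:1])c1` has a benzene ring with two groups in a meta relation: a cyano group and the peracid group. C2 is attached directly to the ring, holds O7 as its carbonyl oxygen, and is singly bonded to O4. O4 is joined to O1, and O1 carries H1. The cyano group stands on a ring carbon that is separated by one ring carbon from the ring carbon bearing C2.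

The step drawn here, read from left to right, is an epoxidation of an alkene by a peracid (the Prilezhaev reaction).

The account of the step runs through these named atoms. O1 is the oxygen that passes to the alkene: C10-O1 forms and C5-O1 forms, and C10-C5 drops to a single bond. The product `COC[C@@H:5]1[CH2:10][O:1]1` is an epoxide, with a three-membered ring of two carbons and one oxygen, and its methoxymethyl group is still in place on a ring carbon. On the peracid side, O1-O4 breaks and O1-H1 breaks. H1 ends up on the former carbonyl oxygen, where the new bond H1-O7 forms. C2-O7 drops to a single bond, and O4-C2 rises to a double bond. The second product, `N#Cc1cccc(C(=O)O)c1`, is thus a carboxylic acid whose ring still bears the cyano group. Three bonds form and two break in the same step, and two further bonds change from double to single and one from single to double, all within the one reaction as drawn.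

A bond's progress is the share made of its change in Wiberg bond order from end to end of the path; the energies, electronic, in the gas phase, at B3LYP-D3(BJ)/def2-SVP, count from the complex of the two partners. The barrier comes to 17.1 kcal/mol, the reaction energy to -55.9 kcal/mol. The saddle point in numbers: C10-O1 2.07 Å (bond order 0.32), C5-O1 2.14 Å (bond order 0.26), H1-O7 1.65 Å (bond order 0.14), O1-H1 1.01 Å (bond order 0.72) and O1-O4 1.81 Å (bond order 0.54). There the several forming and breaking bonds have come 26% of their way on the mean; in its class, 120 steps computed alike, the median is 28% and eight of ten lie between 23% and 32%: this step lies inside that span. Of these steps the half with a reaction energy of -52.6 kcal/mol or under has its saddle points at a median of 27%, the other half at 29%: in this class the bonds have come less far at the saddle points of the more downhill steps; this step is of the more downhill half. Beside two other classes computed alike, from the most downhill on, each with its median reaction energy and the median of how far the bonds have come at its saddle points: this step's own class, 120 steps: -52.6 kcal/mol, 28%; 195 steps of the kind a rearrangement of an isocyanide to a nitrile: -19.3 kcal/mol, 61%; 210 steps of the kind a Diels-Alder reaction of an azine with an alkene: -7.0 kcal/mol, 42%. A next step of this step's class has 5 points to allow for around the class's median: eight of ten or more of its steps keep within that; less far the more downhill that next step is. At the more reliable ωB97M-V/def2-TZVP the median reaction energy for the Diels-Alder reaction of an azine with an alkene would be about -13 kcal/mol in place of -7.0 kcal/mol.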